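`Br/[CH:8]=[CH:2]/[CH:5]=[CH2:7].COC(=O)[C:1](CO)=[CH2:9]`

Bromine sits on C8, at one end of the diene. C2 and C5 are the inner carbons of that diene, and C7 is its bare methylene end. On the other partner, C1 carries the ester group and a hydroxymethyl group, and C9 is a methylene end. I write the step down: `Br/[CH:8]=[CH:2]/[CH:5]=[CH2:7].COC(=O)[C:1](CO)=[CH2:9]>>COC(=O)[C@@:1]1(CO)[C@@H:8](Br)[CH:2]=[CH:5][CH2:7][CH2:9]1`. As drawn, from left to right, this step is a Diels-Alder reaction.

I commit to the bonds. C7-C9 forms. C8-C1 forms. C5-C2 rises to a double bond. C2-C8, C7-C5 and C9-C1 each drop to a single bond. The product has a six-membered ring of C1, C8, C2, C5, C7 and C9, and C1 is now a quaternary centre beside the bromine-bearing C8.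

How high should the climb be? The forecaster reasoned that the ester group on C1 would lower the empty orbital of the alkene and speed the reaction. It judged that the bromine on C8 would make the diene only slightly more nucleophilic. It expected the distortion of both partners to cost considerable energy. For the reaction energy the forecaster reasoned that turning two pi bonds into two sigma bonds would release a great deal. It thought that the quaternary centre next to the bromine would eat into that gain.

Now I fix the convention. The setting, unless another is named: electronic energy, ωB97M-V/def2-TZVP//B3LYP-D3(BJ)/def2-SVP, the gas phase, with a barrier measured from the separated molecules. The calculation finds a 17.4 kcal/mol barrier in electronic energy above the separated molecules at ωB97M-V/def2-TZVP//B3LYP-D3(BJ)/def2-SVP in the gas phase. On that barrier, the blind forecast of 22.0 kcal/mol for the barrier in electronic energy above the separated molecules at ωB97M-V/def2-TZVP//B3LYP-D3(BJ)/def2-SVP in the gas phase was 4.6 kcal/mol too high.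

I go through the kinds of energy one at a time. With zero-point energy I have a 19.0 kcal/mol barrier in electronic energy with zero-point energy above the separated molecules at ωB97M-V/def2-TZVP//B3LYP-D3(BJ)/def2-SVP in the gas phase. Enthalpy comes next, with an 18.3 kcal/mol barrier in enthalpy above the separated molecules at ωB97M-V/def2-TZVP//B3LYP-D3(BJ)/def2-SVP in the gas phase. Then I reach a 33.0 kcal/mol barrier in free energy (harmonic, 1 atm) above the separated molecules at ωB97M-V/def2-TZVP//B3LYP-D3(BJ)/def2-SVP in the gas phase. Treating the low modes after Grimme, I get a 33.5 kcal/mol barrier in free energy (low modes after Grimme, 1 atm) above the separated molecules at ωB97M-V/def2-TZVP//B3LYP-D3(BJ)/def2-SVP in the gas phase.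

The standard state of a free energy is the fixed concentration of a dissolved species, or the fixed pressure of a gas, at which that free energy is defined. Changing that state in the harmonic treatment, I read a 31.1 kcal/mol barrier in free energy (harmonic, 1 M) above the separated molecules at ωB97M-V/def2-TZVP//B3LYP-D3(BJ)/def2-SVP in the gas phase. With the Grimme treatment as well, I arrive at a 31.6 kcal/mol barrier in free energy (low modes after Grimme, 1 M) above the separated molecules at ωB97M-V/def2-TZVP//B3LYP-D3(BJ)/def2-SVP in the gas phase.

Now the starting point. So far I have counted from the separated molecules. The two partners can also meet in a complex at the reactant end of the path. From that complex I count a 21.3 kcal/mol barrier in electronic energy above the complex of the two partners at ωB97M-V/def2-TZVP//B3LYP-D3(BJ)/def2-SVP in the gas phase. The same start gives a 23.8 kcal/mol barrier in free energy (low modes after Grimme, 1 M) above the complex of the two partners at ωB97M-V/def2-TZVP//B3LYP-D3(BJ)/def2-SVP in the gas phase. Counted from the complex of the two partners the barrier in electronic energy at B3LYP-D3(BJ)/def2-SVP in the gas phase is 7.1 kcal/mol higher than counted from the separated molecules. One caution: in a basis of this size each partner borrows the other's basis functions once the two are close, which lowers the complex and the transition state by a few kcal/mol against the separated molecules (basis-set superposition).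

Where does the step lead? The path ends with a -43.1 kcal/mol reaction energy in electronic energy between the minima at the two ends of the path at ωB97M-V/def2-TZVP//B3LYP-D3(BJ)/def2-SVP in the gas phase. The geometry calculation shows a -40.5 kcal/mol reaction energy in electronic energy between the minima at the two ends of the path at B3LYP-D3(BJ)/def2-SVP in the gas phase. The free molecules show a -48.0 kcal/mol reaction energy in electronic energy between the separate, relaxed molecules of the two sides at ωB97M-V/def2-TZVP//B3LYP-D3(BJ)/def2-SVP in the gas phase. The blind forecast of -34.0 kcal/mol for the reaction energy in electronic energy between the separate, relaxed molecules of the two sides at ωB97M-V/def2-TZVP//B3LYP-D3(BJ)/def2-SVP in the gas phase was 14.0 kcal/mol too high.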